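The structures as drawn differ at one atom. One aldehyde, `[O:4]=[CH:1]Cc1ccc(Br)cc1`, serves in both members, with its arylmethyl group on the carbonyl carbon C1. The hydrogen member pairs it with the diene `[CH2:9]=[CH:6][CH:8]=[CH2:2]`, where C9 is a plain methylene end. The bromo member uses the diene `[CH2:2]=[CH:8]/[CH:6]=[CH:9]/Br`, where C9 bears a bromine. The two reactions are `[CH2:9]=[CH:6][CH:8]=[CH2:2].Brc1ccc(C[CH:1]=[O:4])cc1>>Brc1ccc(C[C@H:1]2[CH2:9][CH:6]=[CH:8][CH2:2][O:4]2)cc1` and `Br/[CH:9]=[CH:6]/[CH:8]=[CH2:2].Brc1ccc(C[CH:1]=[O:4])cc1>>Brc1ccc(C[C@@H:1]2[C@@H:9](Br)[CH:6]=[CH:8][CH2:2][O:4]2)cc1`. In each, C9-C1 forms and C2-O4 forms, closing a ring of six atoms. C6-C8 rises to a double bond, while C9-C6, C8-C2 and C1-O4 each drop to a single bond. The varied group stands directly on an atom that gains a bond, and in the bromo product that carbon lies next to C1.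

The forecaster reasoned that bromine would pull electron density out of the whole diene. It expected the occupied pi level to sink and the interaction with the carbonyl to weaken. The forecaster thought that donation from the lone pairs would enrich C2 and would give the forming C9-C1 bond no help. The forecaster also judged that a large halogen on a forming bond would add to the barrier. The forecaster concluded that the hydrogen member would have the lower barrier and that the gap would come to a figure it named.

The level is ωB97M-V/def2-TZVP//B3LYP-D3(BJ)/def2-SVP in the gas phase, the energies are given in electronic energy and a barrier is counted from the separated molecules, unless something else is named. On the direction of the effect, the blind forecast that the hydrogen member would have the lower barrier does not hold: the barrier in electronic energy above the separated molecules at ωB97M-V/def2-TZVP//B3LYP-D3(BJ)/def2-SVP in the gas phase for the bromo member, 23.2 kcal/mol, is lower than that for the hydrogen member, 24.4 kcal/mol. The blind forecast of 2.0 kcal/mol for the gap by which the hydrogen member would lie below the other, both barriers taken in electronic energy above the separated molecules at ωB97M-V/def2-TZVP//B3LYP-D3(BJ)/def2-SVP in the gas phase, came out 3.2 kcal/mol too large. In the calculation, the barrier in electronic energy above the separated molecules at ωB97M-V/def2-TZVP//B3LYP-D3(BJ)/def2-SVP in the gas phase of the bromo member lies 1.2 kcal/mol below that of the hydrogen member.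

The saddle points come next, beginning at the carbon that carries the varied group. For the bond that this carbon makes to the aldehyde, C9-C1 at the transition state of the bromo member, 2.10 Å, is longer than that bond at the transition state of the hydrogen member, 2.05 Å. At the other end of the diene, C2-O4 at the transition state of the hydrogen member, 2.05 Å, is longer than that bond at the transition state of the bromo member, 1.99 Å. Bond orders are Wiberg bond orders in the IAO basis, at B3LYP-D3(BJ)/def2-SVP. Across the pair, the mean share of their change in bond order that the two forming bonds have made at the transition state of the hydrogen member, 42%, and that at the transition state of the bromo member, 42%, are about the same. How evenly do the two bonds change? Here the synchronicity at the transition state of the bromo member, 0.93, is larger than that at the transition state of the hydrogen member, 0.86. On the position of the saddle point along the path, the transition state is central in both members.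

The step ends at the ring products, and the reaction energy in electronic energy between the separate, relaxed molecules of the two sides at ωB97M-V/def2-TZVP//B3LYP-D3(BJ)/def2-SVP in the gas phase for the hydrogen member, -28.8 kcal/mol, is higher than that for the bromo member, -31.6 kcal/mol. A last comparison comes from the method that supplied the geometries: the barrier in electronic energy above the separated molecules at B3LYP-D3(BJ)/def2-SVP in the gas phase for the hydrogen member, 18.5 kcal/mol, is higher than that for the bromo member, 16.9 kcal/mol.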